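Consider the reaction as drawn, `C[C:6](=[S:4])[O:3][c:8]1ccccc1-c1cccc(C#N)c1>>C[C:6]([S:4][c:8]1ccccc1-c1cccc(C#N)c1)=[O:3]`. C6 carries a methyl group, a double bond to S4 and a single bond to O3, and O3 is bonded to C8 of a benzene ring. The ring carbon next to C8 bears a second benzene ring, which has a cyano group meta to the link between the rings. C8-S4 is the new bond and C8-O3 breaks. O3-C6 rises to a double bond, and C6-S4 drops to a single bond.

As drawn, from left to right, this step is a 1,3 shift of an aryl group from oxygen to sulfur in O-aryl thiono compounds.

How high is the saddle point of this step, and how far does that figure differ from level to level? What reaction energy does each level assign? The saddle point and the minima on both sides were optimised at B3LYP-D3(BJ)/def2-SVP, and every other level is a single-point calculation on those structures.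

The level is B3LYP-D3(BJ)/def2-SVP in the gas phase, the energies are given in electronic energy and a barrier is counted from the reactant at its lowest located minimum, unless something else is named. The step carries a barrier of 41.5 kcal/mol at B3LYP-D3(BJ)/def2-SVP in the gas phase, in electronic energy, above the reactant at its lowest located minimum. Next comes a barrier of 41.6 kcal/mol at B3LYP/def2-SVP//B3LYP-D3(BJ)/def2-SVP in the gas phase, in electronic energy, above the reactant at its lowest located minimum. A further single point yields a barrier of 40.7 kcal/mol at PBE0-D3(BJ)/def2-TZVP//B3LYP-D3(BJ)/def2-SVP in the gas phase, in electronic energy, above the reactant at its lowest located minimum, and the one after it yields a barrier of 43.8 kcal/mol at ωB97X-D/6-311+G(d,p)//B3LYP-D3(BJ)/def2-SVP in the gas phase, in electronic energy, above the reactant at its lowest located minimum. The remaining two single points differ in basis set alone. The first of them gives a barrier of 47.7 kcal/mol at M06-2X/6-31G(d)//B3LYP-D3(BJ)/def2-SVP in the gas phase, in electronic energy, above the reactant at its lowest located minimum. The second gives a barrier of 46.2 kcal/mol at M06-2X/6-311+G(d,p)//B3LYP-D3(BJ)/def2-SVP in the gas phase, in electronic energy, above the reactant at its lowest located minimum.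

Now the reaction energies, level by level in the same order. The level of the optimisation assigns the step a -10.0 kcal/mol reaction energy at B3LYP-D3(BJ)/def2-SVP in the gas phase, in electronic energy, between the reactant and the product, each at its lowest located minimum, and the next single point assigns it a -9.6 kcal/mol reaction energy at B3LYP/def2-SVP//B3LYP-D3(BJ)/def2-SVP in the gas phase, in electronic energy, between the reactant and the product, each at its lowest located minimum. Beside these stand a -12.4 kcal/mol reaction energy at PBE0-D3(BJ)/def2-TZVP//B3LYP-D3(BJ)/def2-SVP in the gas phase, in electronic energy, between the reactant and the product, each at its lowest located minimum and a -11.1 kcal/mol reaction energy at ωB97X-D/6-311+G(d,p)//B3LYP-D3(BJ)/def2-SVP in the gas phase, in electronic energy, between the reactant and the product, each at its lowest located minimum. The pair that differs in basis set gives a -7.1 kcal/mol reaction energy at M06-2X/6-31G(d)//B3LYP-D3(BJ)/def2-SVP in the gas phase, in electronic energy, between the reactant and the product, each at its lowest located minimum and a -9.7 kcal/mol reaction energy at M06-2X/6-311+G(d,p)//B3LYP-D3(BJ)/def2-SVP in the gas phase, in electronic energy, between the reactant and the product, each at its lowest located minimum.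

How far does each single point stand from the level of the optimisation? Taking the levels in the order used for the barriers, set against B3LYP-D3(BJ)/def2-SVP, B3LYP/def2-SVP//B3LYP-D3(BJ)/def2-SVP moves the barrier, counted from the reactant at its lowest located minimum, by 0.1 kcal/mol: the two values count as about the same; both barriers are in electronic energy in the gas phase. For the next one, set against B3LYP-D3(BJ)/def2-SVP, PBE0-D3(BJ)/def2-TZVP//B3LYP-D3(BJ)/def2-SVP moves the barrier, counted from the reactant at its lowest located minimum, by 0.8 kcal/mol: the two values count as about the same; both barriers are in electronic energy in the gas phase. The third comparison runs in its own terms: set against B3LYP-D3(BJ)/def2-SVP, ωB97X-D/6-311+G(d,p)//B3LYP-D3(BJ)/def2-SVP raises the barrier, counted from the reactant at its lowest located minimum, by 2.3 kcal/mol; both barriers are in electronic energy in the gas phase. For the first of the pair that differs in basis set, set against B3LYP-D3(BJ)/def2-SVP, M06-2X/6-31G(d)//B3LYP-D3(BJ)/def2-SVP raises the barrier, counted from the reactant at its lowest located minimum, by 6.2 kcal/mol; both barriers are in electronic energy in the gas phase. For the second, set against B3LYP-D3(BJ)/def2-SVP, M06-2X/6-311+G(d,p)//B3LYP-D3(BJ)/def2-SVP raises the barrier, counted from the reactant at its lowest located minimum, by 4.7 kcal/mol; both barriers are in electronic energy in the gas phase.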